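`[CH2:9]=[NH+:1][CH2-:4].CCO[CH:5]=[C:6](C)C`

C9-C5 and C4-C6 are the bonds to be made in `[CH2:9]=[NH+:1][CH2-:4].CCO[CH:5]=[C:6](C)C>>CCO[C@@H:5]1[CH2:9][NH:1][CH2:4][C:6]1(C)C`, and no bond is broken outright. As drawn, from left to right, this step is a 1,3-dipolar cycloaddition of an azomethine ylide to an alkene. The ylide `[CH2:9]=[NH+:1][CH2-:4]` is an open chain of three heavy atoms. C9 is a methylene end, double-bonded to N1; N1 carries one hydrogen and the formal positive charge; C4 is the other methylene end, singly bonded to N1, and carries the formal negative charge. The alkene `CCO[CH:5]=[C:6](C)C` has its double bond between C5 and C6. C5 bears the ethoxy group and one hydrogen, and C6 bears two methyl groups. The new bond C9-C5 joins the double-bonded end of the ylide to the carbon with the ethoxy group, and the new bond C4-C6 joins the negatively charged end to the carbon with the two methyl groups. C9-N1 drops to a single bond, and C5-C6 drops to a single bond. The transition state is endo, with ethoxy as the reference group, and its reacting atoms form a ring of five atoms. The product `CCO[C@@H:5]1[CH2:9][NH:1][CH2:4][C:6]1(C)C` has a new five-membered ring of four carbons and one nitrogen; N1 is now a neutral nitrogen with one hydrogen, and C5 is a stereocentre. Both barriers count from the separated molecules, at B3LYP-D3(BJ)/def2-SVP, with geometries and harmonic frequencies of that level, as ideal gases at 298.15 K and 1 atm each; in this class two molecules meet at the saddle point. To reach a free energy of activation the electronic barrier is corrected for zero-point energy, for thermal enthalpy and, through minus the temperature times its change, for entropy. This step's correction, +14.1 kcal/mol, is the barrier in free energy, 16.6 kcal/mol, less the electronic barrier, 2.5 kcal/mol. +13.2 kcal/mol is the entropy term by itself: where two molecules moved and turned freely, one unit does so at the saddle point, and the rest has become vibration. The corrections of 170 counted steps of the class have a median of +14.3 kcal/mol; four fifths lie from +13.3 kcal/mol to +15.2 kcal/mol; the step told here lies inside that range. With only the electronic barrier of a further step in hand: add 14.3 kcal/mol, keep 1.0 kcal/mol as margin; at least four of five counted steps lay inside. The rule's answer for this step is 16.8 kcal/mol, the calculated barrier 16.6 kcal/mol; they part by 0.2 kcal/mol: inside the margin.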